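Which bonds have to be made and broken in `COc1ccccc1[C@:7]1(C)[CH2:5][C:6](=O)[O:8]1>>COc1ccccc1[C:7](C)=[O:8].O=[C:6]=[CH2:5]`? As drawn, from left to right, this step is a [2+2] cycloreversion of a beta-lactone to a ketene and a carbonyl compound.

Start with the molecule on the left. It holds a ring of four atoms: C7 is bonded to C5, C5 to C6, C6 to O8, and O8 closes back onto C7. What sits on each of these atoms? C5 is a methylene carbon with two hydrogens. C6 is the carbonyl carbon of the lactone: it carries an oxygen outside the ring by a double bond, and its single bond to O8 is the ester link. O8 is the ring oxygen, bonded to C6 and C7. C7 is a quaternary carbon, drawn with a defined configuration. Beyond C5 and O8 it bears a methyl group and an aryl ring, and that aryl ring has a methoxy group on the carbon next to the one attached to C7.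

Now the changes. Which bonds are lost? Two of them, C5-C7 and O8-C6, and these two share no atom. Which bonds are made? No bond forms between atoms that were apart. The other two ring bonds remain and change their order: C5-C6 rises to a double bond, and C7-O8 rises to a double bond.

What stands on the right, then? Two molecules in place of one. C6 now bears two double bonds, one to C5 and one to its oxygen, and C5 keeps its two hydrogens. C7 is now the carbonyl carbon of a ketone, double-bonded to O8 and bearing the methyl group and the aryl ring.

In this class one molecule passes through the saddle point; level, geometries and harmonic frequencies: B3LYP-D3(BJ)/def2-SVP, gas phase; both barriers count from the reactant at its lowest located minimum. The energy that vibrations keep at absolute zero, the zero-point energy, differs between starting point and saddle point: that difference is added. In electronic energy 48.7 kcal/mol, with zero-point energy 45.8 kcal/mol: this reaction's correction comes to -2.9 kcal/mol. In the 166 reactions counted for this class the median correction is -3.0 kcal/mol, four in five from -3.5 kcal/mol to -2.6 kcal/mol. A margin of 0.5 kcal/mol around the electronic barrier less 3.0 kcal/mol took in at least four in five of these reactions: keep it for a further reaction. For this reaction the median correction gives 45.7 kcal/mol, the computed barrier 45.8 kcal/mol: a gap of 0.1 kcal/mol, inside the margin.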